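Two bonds are at stake in `C[S:4][O:8][C:5]1([C:6]#[C:3]C2CC2)CCCC1>>C[S@:4](=[O:8])[C:3](C1CC1)=[C:6]=[C:5]1CCCC1`: C3-S4 forms and C5-O8 breaks. What else can you read off the drawing? In the reactant, S4 carries a methyl group and is bonded to O8. O8 is bonded to C5, a carbon of the cyclopentane ring. C5 also holds the alkyne carbon C6, and the alkyne's other carbon, C3, bears the cyclopropyl group. Now look at the product. C3 is bonded to S4, C6-C5 rises to a double bond, and O8-S4 rises to a double bond. C3-C6 is a triple bond in the reactant and a double bond in the product. As drawn, from left to right, this step is a [2,3]-sigmatropic rearrangement of a propargylic sulfenate to an allenyl sulfoxide.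

Where do you find the saddle point? It was located at B3LYP-D3(BJ)/def2-SVP, and the minima on both sides were optimised at that level too. At the saddle point the reacting atoms form a ring of five atoms: C3, S4, O8, C5 and C6. How high is the barrier at that level? And what do other levels give as single points on those geometries? You need a convention for the energies: the level is B3LYP-D3(BJ)/def2-SVP in the gas phase, the energies are given in electronic energy and a barrier is counted from the reactant at its lowest located minimum, unless something else is named. For the level of the geometry, the calculation has a barrier of 19.3 kcal/mol in electronic energy above the reactant at its lowest located minimum at B3LYP-D3(BJ)/def2-SVP in the gas phase. Take the first single-point level and you get a barrier of 22.8 kcal/mol in electronic energy above the reactant at its lowest located minimum at ωB97M-V/def2-TZVP//B3LYP-D3(BJ)/def2-SVP in the gas phase. And the other one? It brings a barrier of 24.3 kcal/mol in electronic energy above the reactant at its lowest located minimum at ωB97X-D/6-311+G(d,p)//B3LYP-D3(BJ)/def2-SVP in the gas phase.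

Now turn to the two ends of the path. What separates reactant and product? The level of the geometry gives a 6.8 kcal/mol reaction energy in electronic energy between the reactant and the product, each at its lowest located minimum at B3LYP-D3(BJ)/def2-SVP in the gas phase. The first single-point level gives a -0.8 kcal/mol reaction energy in electronic energy between the reactant and the product, each at its lowest located minimum at ωB97M-V/def2-TZVP//B3LYP-D3(BJ)/def2-SVP in the gas phase. The second gives a 4.8 kcal/mol reaction energy in electronic energy between the reactant and the product, each at its lowest located minimum at ωB97X-D/6-311+G(d,p)//B3LYP-D3(BJ)/def2-SVP in the gas phase.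

Back to the saddle point, and now you set each single-point barrier against the level of the geometry. With B3LYP-D3(BJ)/def2-SVP as the reference, ωB97M-V/def2-TZVP//B3LYP-D3(BJ)/def2-SVP gives a barrier, counted from the reactant at its lowest located minimum, that is 3.5 kcal/mol higher, in electronic energy in the gas phase. For the remaining level, with B3LYP-D3(BJ)/def2-SVP as the reference, ωB97X-D/6-311+G(d,p)//B3LYP-D3(BJ)/def2-SVP gives a barrier, counted from the reactant at its lowest located minimum, that is 5.0 kcal/mol higher, in electronic energy in the gas phase.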